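The dipole `Br[C:7]#[N+:1][O-:6]` carries a bromine on C7, a formally positive N1 and a formally negative O6. The alkene `C[C:8](C)=[CH:3]Cl` has two methyl groups on C8, while C3 bears one chlorine and one hydrogen. In the step `Br[C:7]#[N+:1][O-:6].C[C:8](C)=[CH:3]Cl>>C[C:8]1(C)[O:6][N:1]=[C:7](Br)[C@H:3]1Cl` the bond C7-C3 forms and the bond O6-C8 forms, and the product is a ring of five atoms in which C8 holds both methyl groups next to O6.

From these structures the forecaster reasoned that the bromine should make the dipole a better partner and cheaper to bend. It thought that the methyl groups would help the alkene electronically, but that they would also stand in the way of the approaching oxygen. The chlorine was expected to slow the addition, so the forecaster expected a barrier in the usual range for this kind of addition to an alkene with three substituents. For the reaction energy the forecaster argued that the trade of two pi bonds for two sigma bonds should release much energy. It reasoned that giving up a substituted double bond and building a quaternary ring carbon would take something away from that release.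

A convention comes before any value: unless something else is named, an energy here is an electronic energy at ωB97M-V/def2-TZVP on geometries from B3LYP-D3(BJ)/def2-SVP in the gas phase, and a barrier is counted from the separated molecules. With that zero, the saddle point corresponds to a barrier of 12.0 kcal/mol in electronic energy above the separated molecules at ωB97M-V/def2-TZVP//B3LYP-D3(BJ)/def2-SVP in the gas phase. On this quantity, the blind forecast of 12.5 kcal/mol for the barrier in electronic energy above the separated molecules at ωB97M-V/def2-TZVP//B3LYP-D3(BJ)/def2-SVP in the gas phase lies 0.5 kcal/mol over the calculated value and counts as a hit. The two sides of the equation are linked by a -57.6 kcal/mol reaction energy in electronic energy between the separate, relaxed molecules of the two sides at ωB97M-V/def2-TZVP//B3LYP-D3(BJ)/def2-SVP in the gas phase. The blind forecast of -44.0 kcal/mol for the reaction energy in electronic energy between the separate, relaxed molecules of the two sides at ωB97M-V/def2-TZVP//B3LYP-D3(BJ)/def2-SVP in the gas phase lies 13.6 kcal/mol over the calculated value.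

The same saddle point yields other values once the kind of energy changes. For the vibrational ground level, going from electronic energy to electronic energy with zero-point energy at B3LYP-D3(BJ)/def2-SVP in the gas phase moves the barrier, counted from the separated molecules, by 0.4 kcal/mol, which counts as about the same. With the thermal terms of the enthalpy, going from electronic energy to enthalpy at B3LYP-D3(BJ)/def2-SVP in the gas phase moves the barrier, counted from the separated molecules, by 0.3 kcal/mol, which counts as about the same. The free energy of activation is the difference in free energy between the transition state and the chosen starting point, with thermal and entropic terms included for both. In that kind of energy the calculation gives a barrier of 24.5 kcal/mol in free energy (low modes after Grimme, 1 atm) above the separated molecules at ωB97M-V/def2-TZVP//B3LYP-D3(BJ)/def2-SVP in the gas phase. A change of standard state leaves a barrier of 22.6 kcal/mol in free energy (low modes after Grimme, 1 M) above the separated molecules at ωB97M-V/def2-TZVP//B3LYP-D3(BJ)/def2-SVP in the gas phase.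

The remaining choice is the starting point of the count. The two molecules form a complex on their way to the saddle point, and from it the climb comes out as a barrier of 16.9 kcal/mol in electronic energy above the complex of the two partners at ωB97M-V/def2-TZVP//B3LYP-D3(BJ)/def2-SVP in the gas phase. With the low modes treated as above, this starting point goes with a barrier of 18.2 kcal/mol in free energy (low modes after Grimme, 1 atm) above the complex of the two partners at ωB97M-V/def2-TZVP//B3LYP-D3(BJ)/def2-SVP in the gas phase. As to the distance between the two zeros, counted from the complex of the two partners the barrier in electronic energy at B3LYP-D3(BJ)/def2-SVP in the gas phase is 7.1 kcal/mol higher than counted from the separated molecules. The depth of the complex is no sharp number here: in a double-zeta basis close partners borrow each other's basis functions, and that lowers both the complex and the transition state by a few kcal/mol against the separated molecules.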